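Student: In this rearrangement of an allyl enamine, how do I follow what the bonds do along the way, and how high is the climb?

Tutor: Start with the ring of atoms in which the bonds change. Read the labelled reactant `C[N:2]([CH2:4][CH:1]=[CH2:9])[C:8](C1CCC1)=[CH2:6]` and walk round it: N2, C4, C1, C9, C6, C8, and again N2. Five of these six links exist in the drawn reactant. The link that is missing is the one between the two methylene ends, C9 of the allyl group and C6 of the enamine. At the transition state the reacting atoms form a ring of six atoms, and the calculation describes its shape as a boat.

Now compare with the product `C/[N:2]=[C:8](/C1CCC1)[CH2:6][CH2:9][CH:1]=[CH2:4]`. C6-C9 forms. N2-C4 breaks. Around them the double bonds move over by one place: C8-N2 rises to a double bond, and C4-C1 rises to a double bond, while C6-C8 drops to a single bond and C1-C9 drops to a single bond. The methyl group on N2 and the cyclobutyl ring on C8 are carried along unchanged.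

That leaves three things open. Do the carbon-carbon bond and the nitrogen-carbon bond change together or one after the other? Where on the path does the transition state lie? How high is the barrier?

Two conventions come in here. On energies, what follows is electronic energy at B3LYP-D3(BJ)/def2-SVP in the gas phase wherever nothing else is named, with each barrier counted from the minimum at the reactant end of the path. On the bonds, the bond orders are of Wiberg's kind, in the IAO basis.

Let us walk from the reactant end. Keep your eye on the two distances that matter, the one across the open side of the ring and the one from nitrogen to its allyl carbon. In the calculation, at 24% of the stretch of the path in which the bonds change the electronic energy at B3LYP-D3(BJ)/def2-SVP in the gas phase is 35.2 kcal/mol above the minimum at the reactant end of the path, with C6-C9 at 2.63 Å (bond order 0.09), N2-C4 at 1.86 Å (0.71).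

Next, go on to the middle of the stretch and look at the same two bonds again, asking how their lengths and bond orders stand against each other there. The computed path shows that at 50% of that stretch the energy is 41.5 kcal/mol, with C6-C9 at 2.37 Å (bond order 0.36), N2-C4 at 2.19 Å (0.34).

Where is the saddle point relative to these two stations? According to the optimised structure, the transition state lies at 46% of the stretch of the path in which the bonds change.

Now your question about the height. The top of this path corresponds to a 41.7 kcal/mol barrier in electronic energy above the minimum at the reactant end of the path at B3LYP-D3(BJ)/def2-SVP in the gas phase. A single-point energy on the same geometries yields a 47.4 kcal/mol barrier in electronic energy above the minimum at the reactant end of the path at ωB97M-V/def2-TZVP//B3LYP-D3(BJ)/def2-SVP in the gas phase.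

What remains is the sequence of the two bond changes, and there along the path C6-C9 lags behind N2-C4.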